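`[Pd+:3](<-[OH:6][B-:1]1([c:4]2ccc(cc2)F)OCCO1)(<-[P:2](c1ccccc1)(c1ccccc1)c1ccccc1)[c:5]1sc2nc(-c3ccc(cc3)[N+]([O-])=O)cn2c1`

On both sides of the step, C5 keeps its fused heteroaryl with the nitrophenyl arm on Pd3, O6 stays bonded to Pd3 and B1, and the ring through B1 and its oxygens stays whole. Here is the step: `[Pd+:3](<-[OH:6][B-:1]1([c:4]2ccc(cc2)F)OCCO1)(<-[P:2](c1ccccc1)(c1ccccc1)c1ccccc1)[c:5]1sc2nc(-c3ccc(cc3)[N+]([O-])=O)cn2c1>>[Pd:3]([c:5]1sc2nc(cn2c1)-c1ccc(cc1)[N+](=O)[O-])(<-[P:2](c1ccccc1)(c1ccccc1)c1ccccc1)([c:4]1ccc(F)cc1)<-[OH:6][B:1]1OCCO1`. The step is the transmetalation of an aryl boronate to palladium. On palladium we read the heteroaryl at C5 and the hydroxy oxygen O6, and on boron we read O6 and the ring oxygens. The phosphine is triphenylphosphine, bound through P2. At the start C4 is bound to B1 and already reaches the fourth site on Pd3. Behind energies and geometries stands a neural network potential, OrbMol v2.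

The forecaster reasoned that the oxygen bridge was in place and the aryl already lay against the metal, so no ligand had to leave and C4 only had to slide from boron to palladium through a compact ring of Pd3, O6, B1 and C4. It judged the borate carbon nucleophilic and the cationic metal electrophilic, and it saw that a charge-separated start had nothing to stabilise it in the gas phase. From that it concluded that the cancelling of charge would push the step strongly downhill and hold the barrier small, with the main cost in stretching C4-B1 and distorting the aryl's ring contact, and with the para fluorine changing little. It credited the final form with a true palladium-aryl sigma bond and a neutral boron ester whose empty orbital was refilled by its oxygens, and it took back some of that gain for O6, left as a weak donor opposite the strongly donating C5. Given so downhill a step, it placed the saddle point early to mid-way, with the forming bond already fairly short and the breaking bond only moderately stretched.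

Now the board fills in. The potential was built to copy ωB97M-V with def2-TZVPD. We start from the energies. The measure is gas-phase electronic energy, from the starting form. The step climbs a 9.6 kcal/mol barrier. A single starting conformer lies behind the barrier. The guess for the barrier, 8.0 kcal/mol, turned out 1.6 kcal/mol too low. The step ends 4.2 kcal/mol below its start, and we read 13.8 kcal/mol for the reverse step. On the end minus the start the forecaster offered -18.0 kcal/mol, which is 13.8 kcal/mol too low. Next we follow the carbon as it moves. The bond Pd3-C4 is completed, and C4-B1 is lost. Around Pd3, C4 faces P2 and O6 faces C5 at the top of the barrier. Pd3-C4 comes to 2.13 Å at the top of the barrier, against 2.32 Å in the starting form and 2.04 Å in the final form, and the guess of 2.25 Å for the forming bond at the transition state ended up 0.12 Å too long. C4-B1 is 1.64 Å in the starting form and 1.97 Å at the top of the barrier, and the forecast of 1.87 Å for the breaking bond at the saddle point came out 0.10 Å too short. We turn to the oxygen bridge that holds through all of this. Pd3-O6 runs from 2.09 Å in the starting form to 2.13 Å at the top of the barrier, and B1-O6 moves from 1.56 Å through 1.47 Å at the top of the barrier to 1.39 Å. Pd3-P2 reads 2.31 Å at the top of the barrier, against 2.25 Å in the starting form and 2.38 Å in the final form. In the starting form the angle Pd3-C4-B1 is 86°, at the top of the barrier 76°. Last we look at the geometry around boron. The sum of the three oxygen-boron-oxygen angles at B1 reads 340° at the top of the barrier, against 325° in the starting form and 360° in the final form. The remaining steps of the cycle were left out.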